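I start with what is drawn. The reactant is `C/C=C(\C)OC#CO`, with labels `C/[CH:2]=[C:6](\C)[O:8][C:4]#[C:9]O`. C2 is an alkene carbon with one hydrogen and one methyl group. Its partner C6 carries a methyl group and the ether oxygen O8. O8 leads on to C4, and C4 is triply bonded to C9, which bears a hydroxyl group. So the chain runs C2, C6, O8, C4, C9.

Now the product, `[H]/[O+]=[C:9]1\[C-:4]=[O+:8][C-:6](C)[C@@H:2]1C`. C2 is joined to C9, so a ring of five atoms closes. C2-C9 forms. Nothing breaks. C6-C2 drops to a single bond, C4-C9 drops from a triple to a single bond, and C4-O8 and the bond from C9 to the hydroxyl oxygen rise to double bonds, as drawn. The product drawing carries formal charges: plus on O8 and on the hydroxyl oxygen, minus on C4 and on C6.

What would one expect from this alone? The forecaster reasoned that both pi systems are rich in electrons, and that the closure would therefore be a forced one. It reasoned that the charge-separated ring should lie well above the neutral chain in energy. The forecaster concluded that the transition state should therefore look like the product, that is, late. It expected a path in one stage, since it thought that no second independent event could trail the ring closure. For the height, the forecaster argued that lost conjugation, charge separation without a medium and a bent alkyne would add to the cost. It guessed a barrier above that of ordinary pericyclic closures.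

Now I walk the path. Two conventions come before any value. On energies: energies are given in electronic energy at B3LYP-D3(BJ)/def2-SVP in the gas phase, unless something else is named, and a barrier is counted from the minimum at the reactant end of the path. On bonding: bond orders are Wiberg bond orders in the IAO basis.

I look at the distance between the two ends of the chain where the bond changes set in. The calculation gives this starting picture of the molecule: at 1% of the stretch of the path in which the bonds change the electronic energy at B3LYP-D3(BJ)/def2-SVP in the gas phase is 25.7 kcal/mol above the minimum at the reactant end of the path, with C2-C9 at 2.48 Å (bond order 0.07).

Where is the top? In the calculation, the transition state comes at 42% of the stretch of the path in which the bonds change. On the position: the blind forecast that the transition state would be late does not hold: judged by how far the bond changes have come, the transition state is early.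

How high is that top? The calculation gives a barrier of 34.2 kcal/mol in electronic energy above the minimum at the reactant end of the path at B3LYP-D3(BJ)/def2-SVP in the gas phase. On the same geometry, the second method gives a barrier of 34.9 kcal/mol in electronic energy above the minimum at the reactant end of the path at ωB97M-V/def2-TZVP//B3LYP-D3(BJ)/def2-SVP in the gas phase. On the height: the blind forecast of 40.0 kcal/mol for the barrier in electronic energy above the minimum at the reactant end of the path at B3LYP-D3(BJ)/def2-SVP in the gas phase came out 5.8 kcal/mol too high.

I go past the top. What I want to see now is the new ring bond on the product side. There the calculation finds that at 76% of the stretch of the path in which the bonds change the electronic energy at B3LYP-D3(BJ)/def2-SVP in the gas phase is 24.6 kcal/mol above the minimum at the reactant end of the path, with C2-C9 at 1.73 Å (bond order 0.80).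

One question remains. Do the bond changes come as one event or as several? On the course of the path: the blind forecast that the path would run in one stage holds: along the path the bonds change in one stage.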